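The 3-chlorophenyl member is `CC(C)(c1cccc(Cl)c1)[C:1]#[CH:9].C[S:3][OH:5]>>CC(C)(c1cccc(Cl)c1)/[CH:1]=[CH:9]/[S@:3](C)=[O:5]`, and the 1,3-dioxolan-2-yl member is `CC(C)(C1OCCO1)[C:1]#[CH:9].C[S:3][OH:5]>>CC(C)(C1OCCO1)/[CH:1]=[CH:9]/[S@:3](C)=[O:5]`. As drawn, from left to right, either reaction is a syn addition of a sulfenic acid to an alkyne over five centres, giving the vinyl sulfoxide.

Both reactions share one sulfenic acid and one kind of alkyne terminus. The acid is methanesulfenic acid, `C[S:3][OH:5]`, in which S3 carries a methyl group and the hydroxyl group O5-H5. The alkyne is terminal: C9 bears a hydrogen atom, and C1, joined to C9 by the triple bond, bears a quaternary carbon that also carries two methyl groups. Two bonds form and one breaks, alike in both reactions: C1-H5 forms, C9-S3 forms, and O5-H5 breaks. The one group that is changed is the remaining substituent on the quaternary carbon. In the 3-chlorophenyl member it is a benzene ring with a chlorine atom meta to the point of attachment. In the 1,3-dioxolan-2-yl member it is a saturated five-membered ring of three carbons and two oxygens, attached through the carbon between the two oxygens. Either group is bonded to the quaternary carbon, and that carbon is bonded to C1: one atom lies between the group and the reacting atoms. The products are vinyl sulfoxides. In them C1 and C9 are joined by a double bond, C1 carries the former H5 and the quaternary carbon, C9 carries its own hydrogen and S3, and S3 carries the methyl group and O5 as a sulfinyl oxygen. S3 and the quaternary carbon stand on opposite sides of that double bond as drawn.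

No lower barrier is named where the two lie within 1.0 kcal/mol; all barriers here are electronic energies in the gas phase; the geometries come from B3LYP-D3(BJ)/def2-SVP for both levels; the two barriers have one kind of zero: the separated molecules. The 3-chlorophenyl member's barrier stands at 8.5 kcal/mol and the 1,3-dioxolan-2-yl member's at 6.3 kcal/mol at B3LYP-D3(BJ)/def2-SVP: the 1,3-dioxolan-2-yl member has the lower one, by 2.2 kcal/mol. For the 3-chlorophenyl member the barrier at ωB97M-V/def2-TZVP is 14.7 kcal/mol, for the 1,3-dioxolan-2-yl member it is 13.3 kcal/mol; between the two lies a gap of 1.4 kcal/mol, the 1,3-dioxolan-2-yl member being the lower. The change from B3LYP-D3(BJ)/def2-SVP to ωB97M-V/def2-TZVP moves the 3-chlorophenyl member's barrier by +6.2 kcal/mol and the 1,3-dioxolan-2-yl member's by +7.0 kcal/mol; taken as the 1,3-dioxolan-2-yl member's barrier less the 3-chlorophenyl member's, the gap is -2.2 kcal/mol at B3LYP-D3(BJ)/def2-SVP and -1.4 kcal/mol at ωB97M-V/def2-TZVP, a move of 0.8 kcal/mol. Across 212 counted pairs of 169 reactions in this class, 6.2 kcal/mol is the median size of a barrier's move and 0.3 kcal/mol that of a gap's; eight of ten gaps move by 0.6 kcal/mol or less; counted over the 99 pairs whose gap is called at B3LYP-D3(BJ)/def2-SVP: the same order at ωB97M-V/def2-TZVP in 91, the other order in none, too close to call in 8; this pair is one of those counted. With a further pair of the class in view, the gap at B3LYP-D3(BJ)/def2-SVP carries over to ωB97M-V/def2-TZVP as it is, within 0.6 kcal/mol in eight cases of ten; a single barrier is another matter: its median move, 6.2 kcal/mol, is at least twice the gap's, 0.3 kcal/mol; these numbers are on the change of level alone, not on how true either level is. This pair's gap moves by 0.8 kcal/mol, beyond the 0.6 kcal/mol that eight of ten keep; the order of the two holds, with the 1,3-dioxolan-2-yl member the lower at B3LYP-D3(BJ)/def2-SVP as at ωB97M-V/def2-TZVP.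

How often such an estimate holds was counted on some computed cases of the class; for further cases it may hold less often.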